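For the reaction `COC(C1=CN(C=C[C@H]1c1cccc2ccccc12)[CH2:5]c1ccccc1)=O.C1(=O)[N:9]([O:3])C(=O)c2c1cccc2>>c1cc2c(cccc2cc1)[C@@H]1C=CN(C=C1C(OC)=O)[CH:5]c1ccccc1.c1cc2c(cc1)C(=O)[N:9]([OH:3])C2=O`, what is the barrier, and how long are C5-H5 and H5-O3 in the transition state?

In the substrate, C5 is a methylene carbon joined to a phenyl ring and to the nitrogen of a six-membered ring. That ring holds an ester group on one alkene carbon and a naphthyl group on its stereocentre. In the phthalimide oxyl, the unpaired electron is drawn on O3, which is bonded to N9. C5-H5 breaks and H5-O3 forms. In the products, the former H5 sits on O3 and C5 bears the unpaired electron.

The drawing shows a hydrogen atom transfer to the phthalimide N-oxyl radical.

The forecaster was shown the structures, the bonds that change, the method and the questions, and no number. The forecaster reasoned that the electrophilic oxyl oxygen should remove H5 from a doubly activated site. It reasoned that the carbon radical at C5 should be stabilised by the phenyl ring and by the adjacent nitrogen lone pair. It thought that lone pair was partly tied up in push-pull conjugation with the ring alkene and the ester group, and that its help would be smaller than in a simple amine. It reasoned that C5-H5 should be weakened well below the bond in toluene. The forecaster expected a polar match to reduce the barrier further, with charge flowing from the amino carbon toward the oxyl oxygen. It judged that this site should lie below the barriers expected for such radicals at simple benzylic positions. It assumed that zero-point loss would reduce the electronic barrier and that tightening between the partners would add a little free energy. The forecaster expected a slightly early transition state. It reasoned that C5-H5 should be stretched only moderately, and that H5-O3 should be comparable in absolute length but relatively further from its final value.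

Throughout, numbers mean gas-phase free energy (298 K, 1 atm, low modes after Grimme), counted from the partners' complex. The origin of energies and coordinates is a neural network potential, OrbMol v2. The potential aims to copy ωB97M-V with def2-TZVPD. The electronic energies were corrected by a small network taught on similar steps at the potential's target DFT level.

For this step the calculation arrives at a barrier that comes to 19.9 kcal/mol. The blind guess of 9.0 kcal/mol for the barrier ended up 10.9 kcal/mol too low. The overall step has an energy of reaction of 4.4 kcal/mol from the first minimum to the last, with the products still together as one complex. One conformer and arrangement of the partners was followed, and a lower one may exist.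

On the oxyl side, the structures show an N9-O3 length of 1.25 Å in the path's first minimum, N9-O3 measuring 1.32 Å in the transition state and N9-O3 measuring 1.37 Å at the end of the path.

The breaking bond appears with C5-H5 measuring 1.09 Å at the path's start and with C5-H5 measuring 1.27 Å in the transition state. The forecast of 1.27 Å for C5-H5 proved right to the printed digit.

The forming bond appears with H5-O3 measuring 0.97 Å at the product end of the path and with H5-O3 measuring 1.30 Å in the transition structure. The guess of 1.24 Å for H5-O3 turned out 0.06 Å too short. The thermal terms come from the potential without the correction.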